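The groups on the reacting atoms stand in the drawing of the step: `COC(=O)[C:6]#[N+:5][N-:3]C.Fc1cccc([CH:8]=[O:2])c1>>COC(=O)[C:6]1=[N:5][N:3](C)[C@@H:8](c2cccc(F)c2)[O:2]1`. As drawn, from left to right, this step is a 1,3-dipolar cycloaddition of a nitrile imine to a carbonyl group. The first molecule is an open chain whose reacting atoms are C6, N5 and N3. C6 carries a methyl ester group through its carbonyl carbon and is drawn with a triple bond to N5. N5 bears a formal positive charge and is bonded to C6 and N3 alone. N3 bears a formal negative charge and a methyl group. The second molecule is an aromatic aldehyde. Its carbonyl carbon C8 carries a hydrogen and a benzene ring, and that ring has a fluorine at the position meta to C8. O2 is doubly bonded to C8 and carries nothing else. Two bonds form between the molecules: C6-O2 joins the ester-bearing end of the chain to the aldehyde oxygen, and N3-C8 joins the methyl-bearing end to the aldehyde carbon. The C6-N5 bond, triple as drawn on the left, is double as drawn on the right. O2-C8 drops to a single bond. In the product a ring closes through C6, N5, N3, C8 and O2, and the formal charges on N5 and N3 are gone. C6 now bears the ester group, O2 and a double bond to N5. C8 is a stereocentre bearing hydrogen, the fluorophenyl group, O2 and N3. The class here is one where two molecules meet at the saddle point; the barriers stand above the separated molecules, and B3LYP-D3(BJ)/def2-SVP supplied energies, geometries and harmonic frequencies, for ideal gases at 298.15 K, 1 atm each. A Gibbs free energy of activation adds to the electronic barrier the changes in zero-point energy, thermal enthalpy and, times minus the temperature, entropy. A barrier of 16.5 kcal/mol in free energy stands beside this step's electronic barrier of 2.8 kcal/mol: the correction is +13.7 kcal/mol. The entropy term alone comes to +13.3 kcal/mol: at the saddle point two molecules move as one unit, and free motion has turned into vibration. The corrections of 60 counted steps of the class have a median of +13.8 kcal/mol; four fifths lie from +12.8 kcal/mol to +15.1 kcal/mol; the step told here lies inside that range. The electronic barrier of a further step, raised by 13.8 kcal/mol, estimates the barrier in free energy; the margin, 1.3 kcal/mol, was enough for at least four in five counted steps. For this step the sum is 16.6 kcal/mol, the computed barrier 16.5 kcal/mol: a gap of 0.1 kcal/mol, inside the margin.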